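`CC(=O)N1[CH2:3][CH:4]=[C:7](c2cccc(C(F)(F)F)c2)[CH2:6]1`

Start with the ring as drawn. It has five members: the nitrogen, C3, C4, C7 and C6. The nitrogen carries an acetyl group and is bonded to both C3 and C6, and each of those two carbons holds one hydrogen of interest, H3 on C3 and H6 on C6. Next to C6 stands C7, which bears a phenyl ring with a trifluoromethyl group at its meta position, and C7 is double-bonded to C4. Drawn out, the step runs `CC(=O)N1[CH2:3][CH:4]=[C:7](c2cccc(C(F)(F)F)c2)[CH2:6]1>>CC(=O)n1[cH:3][cH:4][c:7](-c2cccc(C(F)(F)F)c2)[cH:6]1.[H][H]`. As drawn, from left to right, this step is a loss of dihydrogen from a five-membered ring (a 1,4-elimination across the ring). What must change? The bonds H3-C3 and C6-H6 break, and H3-H6 forms. C3-C4 and C7-C6 each gain double-bond character, and C4-C7 drops to a single bond.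

What would you expect for the climb, with only these structures in hand? The forecaster reasoned that two strong carbon-hydrogen bonds must be largely broken before the new bond could pay anything back, and mistook that bond for a weak one, though the H-H bond is in fact stronger than either of those that break. It argued that the acetyl group should pull the nitrogen lone pair into the carbonyl and leave the transition state less stabilised. The aryl group should stay too remote from the breaking bonds to move the barrier much. And the far end of the step? The forecaster reasoned that losing two carbon-hydrogen bonds for one new bond and the new ring should be a mildly uphill trade. The acetyl group should also damp the gain from the new ring.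

Now for the calculation. Here the level is ωB97M-V/def2-TZVP//B3LYP-D3(BJ)/def2-SVP in the gas phase, energies are told in electronic energy and a barrier is measured from the minimum at the reactant end of the path, save where something else is named. How high is the saddle point? The calculation gives a 60.6 kcal/mol barrier at ωB97M-V/def2-TZVP//B3LYP-D3(BJ)/def2-SVP in the gas phase, in electronic energy, above the minimum at the reactant end of the path. On that climb, the blind forecast of 47.0 kcal/mol for the barrier in electronic energy above the minimum at the reactant end of the path at ωB97M-V/def2-TZVP//B3LYP-D3(BJ)/def2-SVP in the gas phase proved 13.6 kcal/mol too low.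

What do other kinds of energy make of this same saddle point? With zero-point energy you get a 55.6 kcal/mol barrier at ωB97M-V/def2-TZVP//B3LYP-D3(BJ)/def2-SVP in the gas phase, in electronic energy with zero-point energy, above the minimum at the reactant end of the path. Enthalpy gives a 55.2 kcal/mol barrier at ωB97M-V/def2-TZVP//B3LYP-D3(BJ)/def2-SVP in the gas phase, in enthalpy, above the minimum at the reactant end of the path. Free energy in the harmonic treatment comes to a 56.4 kcal/mol barrier at ωB97M-V/def2-TZVP//B3LYP-D3(BJ)/def2-SVP in the gas phase, in free energy (harmonic, 1 atm), above the minimum at the reactant end of the path. The treatment of low modes after Grimme gives each vibration an entropy between that of a harmonic oscillator and that of a free rotor, closer to the rotor the softer the vibration, while zero-point energy and enthalpy stay harmonic. Free energy with those low modes stands at a 56.2 kcal/mol barrier at ωB97M-V/def2-TZVP//B3LYP-D3(BJ)/def2-SVP in the gas phase, in free energy (low modes after Grimme, 1 atm), above the minimum at the reactant end of the path. And the standard state? Taken at the other standard state, the harmonic free energy is a 56.4 kcal/mol barrier at ωB97M-V/def2-TZVP//B3LYP-D3(BJ)/def2-SVP in the gas phase, in free energy (harmonic, 1 M), above the minimum at the reactant end of the path. The same standard state with the low modes after Grimme gives a 56.2 kcal/mol barrier at ωB97M-V/def2-TZVP//B3LYP-D3(BJ)/def2-SVP in the gas phase, in free energy (low modes after Grimme, 1 M), above the minimum at the reactant end of the path.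

What if you keep the geometries and change the level? The barrier in electronic energy above the minimum at the reactant end of the path in the gas phase, always with the saddle point and the minima on both sides as optimised at B3LYP-D3(BJ)/def2-SVP, comes to 58.0 kcal/mol at B3LYP-D3(BJ)/def2-SVP, 62.1 kcal/mol at M06-2X/6-311+G(d,p), 57.6 kcal/mol at PBE0-D3(BJ)/def2-SVP, 62.1 kcal/mol at ωB97X-D/def2-SVP and 60.6 kcal/mol at ωB97M-V/def2-TZVP. Each of these can be held against the level that made the geometries. With B3LYP-D3(BJ)/def2-SVP as the reference, M06-2X/6-311+G(d,p)//B3LYP-D3(BJ)/def2-SVP gives a barrier, counted from the minimum at the reactant end of the path, that is 4.1 kcal/mol higher, in electronic energy in the gas phase. Likewise, with B3LYP-D3(BJ)/def2-SVP as the reference, ωB97X-D/def2-SVP//B3LYP-D3(BJ)/def2-SVP gives a barrier, counted from the minimum at the reactant end of the path, that is 4.1 kcal/mol higher, in electronic energy in the gas phase. For the third comparison, with B3LYP-D3(BJ)/def2-SVP as the reference, PBE0-D3(BJ)/def2-SVP//B3LYP-D3(BJ)/def2-SVP moves the barrier, counted from the minimum at the reactant end of the path, by no more than 0.4 kcal/mol, in electronic energy in the gas phase: the two values count as about the same.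

Where does the step lead? It ends at a reaction energy of 15.9 kcal/mol at ωB97M-V/def2-TZVP//B3LYP-D3(BJ)/def2-SVP in the gas phase, in electronic energy, between the minima at the two ends of the path. The geometry's own level gives a reaction energy of 14.7 kcal/mol at B3LYP-D3(BJ)/def2-SVP in the gas phase, in electronic energy, between the minima at the two ends of the path. The blind forecast of 6.0 kcal/mol for the reaction energy in electronic energy between the minima at the two ends of the path at ωB97M-V/def2-TZVP//B3LYP-D3(BJ)/def2-SVP in the gas phase proved 9.9 kcal/mol too low.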